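Look at the reactant `c1coc([CH2:2]/[CH:6]=[CH:7]\[CH:9]=[CH2:8])n1` and read off what sits where. C2 is a saturated carbon. On one side it carries the oxazole ring, a ring of five atoms, and on the other side it is joined to C6. It also bears H2, the hydrogen that matters here. From C6 a chain of four carbons runs outward: C6 is doubly bonded to C7, C7 is singly bonded to C9, and C9 is doubly bonded to the methylene end C8. Now look at the product `c1coc(/[CH:2]=[CH:6]\[CH:7]=[CH:9]/[CH3:8])n1`. What has moved? H2 has left C2 and stands on C8, which has become a methyl group. In the list of bonds, H2-C2 breaks and H2-C8 forms. The double bonds have each moved along by one position: C2-C6 rises to a double bond, C6-C7 drops to a single bond, C7-C9 rises to a double bond, and C9-C8 drops to a single bond. In the product the two double bonds of the chain continue directly from the oxazole ring.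

What would you say from the drawings alone? The forecaster reasoned that a hydrogen handed across the diene is a single pericyclic event. It expected the path to run in one stage, with no intermediate on the way. The loss of the old bond to H2 and the making of the new one should, in the forecaster's view, go together. The forecaster thought that the migrating hydrogen would sit about midway between its two carbons at the top, so the transition state was expected to be central. On the height, the forecaster argued that a strong bond to hydrogen must be loosened in a tight cyclic arrangement, which should make such a shift demanding. It thought that the oxazole ring on C2 would stabilise what develops at that carbon, and that this should bring the barrier down somewhat.

Now walk the path with me. Two conventions come in here: bond orders are Wiberg bond orders in the IAO basis and charges are IAO charges, and energies are given in electronic energy at B3LYP-D3(BJ)/def2-SVP in the gas phase, unless something else is named, and a barrier is counted from the minimum at the reactant end of the path.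

Keep your eye on H2 and its two carbon neighbours on the way up: 26% into the stretch of the path in which the bonds change, the electronic energy at B3LYP-D3(BJ)/def2-SVP in the gas phase stands at 21.0 kcal/mol above the minimum at the reactant end of the path; H2-C8 is 1.81 Å long (bond order 0.12), H2-C2 is 1.14 Å long (0.79). Where is the top? In the calculation, the transition state comes at 48% of the stretch of the path in which the bonds change. As to its position, the blind forecast that the transition state would be central holds: judged by how far the bond changes have come, the transition state is central.

How high is that top? The path's own summit amounts to a barrier of 31.6 kcal/mol in electronic energy above the minimum at the reactant end of the path at B3LYP-D3(BJ)/def2-SVP in the gas phase. A second treatment on the same geometries gives a barrier of 36.7 kcal/mol in electronic energy above the minimum at the reactant end of the path at ωB97M-V/def2-TZVP//B3LYP-D3(BJ)/def2-SVP in the gas phase. On the height, the blind forecast of 32.0 kcal/mol for the barrier in electronic energy above the minimum at the reactant end of the path at B3LYP-D3(BJ)/def2-SVP in the gas phase came out 0.4 kcal/mol too high, which counts as a hit.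

Next, look at the same two distances on the far side of the summit: 74% into the stretch of the path in which the bonds change, the electronic energy at B3LYP-D3(BJ)/def2-SVP in the gas phase stands at 21.0 kcal/mol above the minimum at the reactant end of the path; H2-C8 is 1.14 Å long (bond order 0.82), H2-C2 is 1.85 Å long (0.10). Compare for yourself where H2 stands in the two snapshots.

Do the two bonds to H2 take turns? H2-C2 is half changed at 47% of the stretch of the path in which the bonds change, and H2-C8 is half changed at 49% of that stretch. Turning to the sequence: the blind forecast that the two bonds would change together along the path holds: along the path H2-C2 and H2-C8 change together. The forecast that the path would run in one stage holds: along the path the bonds change in one stage.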